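I begin with what is drawn. The 3,5-difluorophenyl member is `O=[c:3]1[o:4][c:1](-c2ccc(-c3cc(F)cc(F)c3)o2)[n:9][s:5]1`. The acetoxy member is `CC(=O)Oc1ccc(-[c:1]2[n:9][s:5][c:3](=O)[o:4]2)o1`. Each has one ring that holds the reacting atoms: C1, N9, S5, C3 and O4. C3 bears the carbonyl oxygen. C1 bears a furan ring through the carbon beside the furan oxygen. N9, S5 and O4 bear nothing outside the ring. The varied group stands on the other carbon beside the furan oxygen. So the one change lies further off than any neighbour of a reacting atom.

Now the step as drawn: `O=[c:3]1[o:4][c:1](-c2ccc(-c3cc(F)cc(F)c3)o2)[n:9][s:5]1>>O=[C:3]=[O:4].Fc1cc(F)cc(-c2ccc([C:1]#[N+:9][S-:5])o2)c1`. C1-O4 breaks. S5-C3 breaks. Carbon dioxide leaves, and C1, N9 and S5 remain as a chain on the furan. The acetoxy member loses the same two bonds.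

What would the remote group do? The forecaster pictured C1 taking on positive character at the transition state. It reasoned that a group feeding density through the furan into C1 should lower the barrier. The forecaster thought the conjugated aryl ring would spread that positive character. The forecaster judged that the acetoxy lone pair would be tied up with its carbonyl. It concluded that the 3,5-difluorophenyl member would have the lower barrier by a gap it named in advance.

Unless something else is named, an energy here is an electronic energy at ωB97M-V/def2-TZVP on geometries from B3LYP-D3(BJ)/def2-SVP in the gas phase, and a barrier is counted from the reactant at its lowest located minimum. The blind forecast that the 3,5-difluorophenyl member would have the lower barrier does not hold: the barrier in electronic energy above the reactant at its lowest located minimum at ωB97M-V/def2-TZVP//B3LYP-D3(BJ)/def2-SVP in the gas phase for the 3,5-difluorophenyl member, 43.9 kcal/mol, is higher than that for the acetoxy member, 41.6 kcal/mol. On the size of the difference, the blind forecast of 1.2 kcal/mol for the gap by which the 3,5-difluorophenyl member would lie below the other, both barriers taken in electronic energy above the reactant at its lowest located minimum at ωB97M-V/def2-TZVP//B3LYP-D3(BJ)/def2-SVP in the gas phase, came out 3.5 kcal/mol too large. From one member to the other, the barrier in electronic energy above the reactant at its lowest located minimum at ωB97M-V/def2-TZVP//B3LYP-D3(BJ)/def2-SVP in the gas phase of the acetoxy member lies 2.3 kcal/mol below that of the 3,5-difluorophenyl member. I commit to that and go to the saddle points.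

The bond orders are of Wiberg's kind, in the IAO basis and the charges are IAO charges, at B3LYP-D3(BJ)/def2-SVP. The change sits beyond C1. The bond to ask about is C1-O4. The two members are about the same in the C1-O4 distance and the charge on O4, all at the transition state. I note that and move on. Next comes the other breaking bond, S5-C3. S5-C3 at the transition state of the 3,5-difluorophenyl member, 2.23 Å, is longer than that bond at the transition state of the acetoxy member, 2.13 Å.

Which of the two bonds has gone further in each member? At the transition state of the 3,5-difluorophenyl member, C1-O4 is further along than S5-C3, and C1-O4 is further along than S5-C3 at the transition state of the acetoxy member. Where on the path does each saddle point sit? The transition state of the 3,5-difluorophenyl member is late, and the transition state of the acetoxy member is central.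

Now the charges on three atoms, C1, then S5, then C3. I start at the furan end. The charge on C1 at the transition state of the acetoxy member, 0.25 e, is more negative than that at the transition state of the 3,5-difluorophenyl member, 0.28 e. I go on to the sulfur. The charge on S5 at the transition state of the 3,5-difluorophenyl member, 0.10 e, is more negative than that at the transition state of the acetoxy member, 0.14 e. For the carbon that departs, the charge on C3 at the transition state of the 3,5-difluorophenyl member, 0.52 e, is more positive than that at the transition state of the acetoxy member, 0.49 e.

Where does the step end? The reaction energy in electronic energy between the separate, relaxed molecules of the two sides at ωB97M-V/def2-TZVP//B3LYP-D3(BJ)/def2-SVP in the gas phase for the 3,5-difluorophenyl member, 22.2 kcal/mol, and that for the acetoxy member, 21.8 kcal/mol, are about the same.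

And the S5-C3 distance at the transition state, beside the barrier?

In this pair the lower barrier in electronic energy above the reactant at its lowest located minimum at ωB97M-V/def2-TZVP//B3LYP-D3(BJ)/def2-SVP in the gas phase goes with the shorter S5-C3 distance at the transition state.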